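Question: what does this aryl nitrile oxide do with cyclopropene, which bonds change, and how high is the barrier of the step?

In `COc1cccc([C:2]#[N+:9][O-:3])c1`, C2 carries an aryl ring with a methoxy group meta to it. C2 is triply bonded to N9, which bears a formal positive charge and is joined to O3, which bears a formal negative charge. In `C1[CH:5]=[CH:1]1`, C1 and C5 share a double bond inside a three-membered ring; each carries one hydrogen, and the third ring atom is a methylene carbon bonded to both. The two alkene carbons are alike as drawn, with no substituent beyond that methylene bridge. The reaction as drawn is `COc1cccc([C:2]#[N+:9][O-:3])c1.C1[CH:5]=[CH:1]1>>COc1cccc([C:2]2=[N:9][O:3][C@@H:1]3C[C@H:5]23)c1`.

The nitrile oxide offers a carbon end and an oxygen end, C2 and O3, with N9 between them, and cyclopropene offers two neighbouring carbons. C2 bonds to C5 and O3 bonds to C1, and these two new bonds close a five-membered ring in the product, made up of C2, N9, O3, C1 and C5. Either alkene carbon can take O3, and the connectivity of the product is the same. The new ring shares C1-C5 with the three-membered ring, which stays in the product. The formal charges of the nitrile oxide are gone as drawn in the product. At the saddle point, the five reacting atoms form a ring.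

Each number in a solvent rests on single points at the gas-phase geometries, in electronic energy at B3LYP-D3(BJ)/def2-SVP, and is set against the gas phase; the barrier is counted from the complex of the two partners; up to 0.5 kcal/mol counts as about the same. The aryl ring with its methoxy group stays on C2 on both sides of the step. The calculation gives the step a barrier of 10.3 kcal/mol in the gas phase. In acetonitrile the conductor-like model raises the barrier by 0.6 kcal/mol and SMD raises it by 0.7 kcal/mol. In toluene the conductor-like model raises the barrier by 0.3 kcal/mol and SMD raises it by 0.7 kcal/mol: the first counts as about the same as in the gas phase. In the conductor-like model the barrier comes out about the same in acetonitrile and in toluene: 0.3 kcal/mol apart. The methylene carbon stays bonded to C1 and C5 on both sides as drawn. Charges are IAO charges. The labelled atoms are C2, N9 and O3 of the nitrile oxide and C1 and C5 of the cyclopropene: C2-C5 and O3-C1 form, C2-N9 goes from a triple to a double bond, C5-C1 drops to a single bond, and N9-O3 is drawn single on both sides. The labelled atoms bear about as much charge, whatever its sign, at the transition state as at the reactant end of the path. Of every 100 steps computed alike whose labelled atoms bear about as much charge, signs aside, at the transition state, acetonitrile in the conductor-like model lowers the barrier in 51, leaves it about the same in 33 and raises it in 16: this step is one of the 16 with the higher barrier; in SMD acetonitrile raises this step's barrier.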